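`C[C@@:3]1(CC#N)[CH2:5][O:2][C:6]1=O`

The bonds to account for are C3-C6, C5-O2, C3-C5 and O2-C6, all of them in the labelled reaction `C[C@@:3]1(CC#N)[CH2:5][O:2][C:6]1=O>>C[C:3](CC#N)=[CH2:5].O=[C:6]=[O:2]`. The step drawn here, read from left to right, is a loss of carbon dioxide from a beta-lactone ([2+2] cycloreversion to an alkene). The reactant, `C[C@@:3]1(CC#N)[CH2:5][O:2][C:6]1=O`, is built on a four-membered ring. Going round that ring, C3 is bonded to C5, C5 to O2, O2 to C6, and C6 to C3. C6 is the carbonyl carbon of the lactone and carries an oxygen outside the ring by a double bond. O2 is the ring oxygen, with single bonds to C5 and C6. C5 is a methylene group with two hydrogens and no other substituent. C3 is a quaternary carbon and the one stereocentre of the molecule: beyond its two ring bonds it bears a methyl group and a cyanomethyl group. Neither group carries a label, and none of their bonds stands among those that change. Two bonds of the ring break, C3-C6 and C5-O2, and these two lie on opposite sides of the ring and share no atom. The two remaining ring bonds stay in place. C3-C5 rises to a double bond, which gives the alkene `[CH2:5]=[C:3](C)CC#N`, in which C5 is a terminal methylene end and C3 bears the methyl and cyanomethyl groups and is a stereocentre no more. O2-C6 rises to a double bond, and C6 now bears O2 and the former carbonyl oxygen, as `O=C=O`. One molecule gives two, and all three are neutral as drawn.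

The geometries come from B3LYP-D3(BJ)/def2-SVP; the barriers, electronic energies in the gas phase, count from the reactant at its lowest located minimum. The barrier of this step: 40.3 kcal/mol at B3LYP-D3(BJ)/def2-SVP; 37.8 kcal/mol at B3LYP-D3(BJ)/def2-TZVP; the move, -2.5 kcal/mol. Its class, 166 steps computed alike, has a median of -3.1 kcal/mol for that change, with eight of ten from -3.9 kcal/mol to -2.3 kcal/mol: this step lies inside that span. For a next step of this class computed alike: add the class's median to the barrier at B3LYP-D3(BJ)/def2-SVP and allow for 0.8 kcal/mol: so near the sum came to the barrier at B3LYP-D3(BJ)/def2-TZVP in eight of ten or more of these steps. This step's own sum, 37.2 kcal/mol, misses its barrier at B3LYP-D3(BJ)/def2-TZVP by 0.6 kcal/mol: within the allowance.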